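The forecaster reasoned from `COc1ccc([C:8]#[C:9][C@H:7](C)[O:6][S:1]C)cc1>>COc1ccc([C:8](=[C:9]=[CH:7]C)[S@@:1](C)=[O:6])cc1` that the groups present should make the step easy. The step drawn here, read from left to right, is a [2,3]-sigmatropic rearrangement of a propargylic sulfenate to an allenyl sulfoxide.

On the left, the para-methoxyphenyl ring is attached to C8, C8 is triple-bonded to C9, and C9 is joined to C7, which carries a methyl group and one hydrogen. O6 links C7 to S1, and S1 carries a methyl group of its own. On the right, S1 is attached to C8 and bears O6 as its sulfoxide oxygen, while C8, C9 and C7 make up the allene. Each methyl group stays on its atom, and the aryl ring with its methoxy group stands outside the bonds that change. The stereo mark drawn on C7 on the left stands on S1 on the right. C8-S1 forms and C7-O6 breaks. C9-C7 rises to a double bond and O6-S1 gains double-bond character, whereas C8-C9 goes from triple to double as drawn. The reacting atoms S1, O6, C7, C9 and C8 form a ring of five atoms at the transition state.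

The forecaster expected the sulfur lone pair to be the nucleophilic end. It expected sulfur to attack the alkyne carbon that bears the aryl ring. The forecaster reasoned that this ring could accept electron density as the new carbon-sulfur bond grew. It reasoned that the ring could also stabilize any carbanion-like or radical-like character at C8. The forecaster judged that the methyl group on C7 would help C7-O6 stretch by stabilizing partial positive character at that secondary carbon. The forecaster assumed that the new sulfur-oxygen double bond would be strong and that the sulfoxide would be considerably more stable than the sulfenate. The forecaster inferred its figure for the barrier from this downhill character. The forecaster expected C7-O6 to be stretched from its normal single-bond length at the transition state. It expected the forming C8-S1 to be still long there. The forecaster judged that bond breaking and bond making would be fairly balanced and concluded that the position would be central.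

Energy is the first question. Unless something else is named, barriers are counted from the minimum at the reactant end of the path and given in electronic energy with zero-point energy, in the gas phase, at ωB97M-V/def2-TZVP//B3LYP-D3(BJ)/def2-SVP. The calculation gives a 21.5 kcal/mol barrier above the minimum at the reactant end of the path, in electronic energy with zero-point energy at ωB97M-V/def2-TZVP//B3LYP-D3(BJ)/def2-SVP in the gas phase. The blind forecast of 17.0 kcal/mol for the barrier in electronic energy with zero-point energy above the minimum at the reactant end of the path at ωB97M-V/def2-TZVP//B3LYP-D3(BJ)/def2-SVP in the gas phase turned out 4.5 kcal/mol too low. Next comes a reaction energy that comes to -0.7 kcal/mol between the minima at the two ends of the path, in electronic energy with zero-point energy at ωB97M-V/def2-TZVP//B3LYP-D3(BJ)/def2-SVP in the gas phase. At this level the sulfoxide and the sulfenate lie closer in energy than the forecaster assumed.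

From the energies the discussion turns to the saddle point itself, which has a single imaginary frequency of 255i cm-1. The path runs in one stage. Of the stretching of the two forming and breaking bonds in the imaginary mode, C8-S1 makes up 38%.

Distances come next, one bond at a time. The sulfur side closes on a C8-S1 distance of 1.87 Å at the product end of the path, beside a C8-S1 distance of 2.35 Å at the transition state. The forecast of 2.40 Å for C8-S1 turned out 0.05 Å too long, which counts as a hit. The oxygen side begins with a C7-O6 distance of 1.44 Å at the reactant end of the path, beside a C7-O6 distance of 1.96 Å at the transition state. The forecast of 2.00 Å for C7-O6 turned out 0.04 Å too long, which counts as a hit.

The distribution of electrons in the ring is the remaining matter. Charges are IAO charges and bond orders are Wiberg bond orders in the IAO basis, at B3LYP-D3(BJ)/def2-SVP. The ring holds a bond order of 0.36 for C8-S1 at the transition state and a bond order of 0.41 for C7-O6. Its other three bonds carry a bond order of 1.41 for C9-C7, a bond order of 1.13 for O6-S1 and a bond order of 2.26 for C8-C9. The sulfur atom passes from a charge of 0.32 e on S1 at the reactant end of the path to a charge of 0.67 e on S1 at the transition state. The oxygen atom passes from a charge of -0.51 e on O6 at the reactant end of the path to a charge of -0.68 e on O6 at the transition state.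

Measured against the two ends of the path, C8-S1 has covered 46% of the way to its product bond order, and C7-O6 has covered 56% of the way to its product bond order. On average the two forming and breaking bonds stand at 51% of their change in bond order, with a synchronicity of 0.90 at the transition state. The blind forecast that the transition state would be central holds: the saddle point is central.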